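Six atoms make up the ring in which the bonds change in `Br[c:1]1[cH:3][cH:7]o[cH:6]1.C/[N:4]=[CH:8]/c1ccco1>>C[N:4]1[C@H:7]2O[C@H:6]([C:1](Br)=[CH:3]2)[C@@H:8]1c1ccco1`: C6, C1, C3 and C7 from the bromofuran, N4 and C8 from the imine. The step drawn here, read from left to right, is a hetero-Diels-Alder reaction of a diene with a heterodienophile. Reading the drawing, two new bonds build the bridged product: C6-C8 forms and C7-N4 forms. C1-C3 rises to a double bond, C6-C1 drops to a single bond, C3-C7 drops to a single bond, and C8-N4 drops to a single bond. The ring oxygen stays on C6 and C7 and becomes the bridge, and the bromine stays on C1. This transition state is endo.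

I want one figure for this climb, and several are on offer. How high is the barrier? How far does it move from one kind of energy to the next, from one method to the next, and with a solvent around the molecules?

Here the level is ωB97M-V/def2-TZVP//B3LYP-D3(BJ)/def2-SVP in the gas phase, energies are told in electronic energy and a barrier is measured from the separated molecules, save where something else is named. The saddle point sits at a 28.5 kcal/mol barrier above the separated molecules, in electronic energy at ωB97M-V/def2-TZVP//B3LYP-D3(BJ)/def2-SVP in the gas phase.

Now add the corrections one at a time. Zero-point energy is the vibrational energy that a molecule keeps even at absolute zero. With that term in, the figure is a 29.6 kcal/mol barrier above the separated molecules, in electronic energy with zero-point energy at ωB97M-V/def2-TZVP//B3LYP-D3(BJ)/def2-SVP in the gas phase. Enthalpy brings a 29.0 kcal/mol barrier above the separated molecules, in enthalpy at ωB97M-V/def2-TZVP//B3LYP-D3(BJ)/def2-SVP in the gas phase. The next stop is a 43.3 kcal/mol barrier above the separated molecules, in free energy (harmonic, 1 atm) at ωB97M-V/def2-TZVP//B3LYP-D3(BJ)/def2-SVP in the gas phase. A separate treatment of the soft vibrations brings a 44.1 kcal/mol barrier above the separated molecules, in free energy (low modes after Grimme, 1 atm) at ωB97M-V/def2-TZVP//B3LYP-D3(BJ)/def2-SVP in the gas phase. A change of standard state brings a 41.4 kcal/mol barrier above the separated molecules, in free energy (harmonic, 1 M) at ωB97M-V/def2-TZVP//B3LYP-D3(BJ)/def2-SVP in the gas phase. The last variant is a 42.2 kcal/mol barrier above the separated molecules, in free energy (low modes after Grimme, 1 M) at ωB97M-V/def2-TZVP//B3LYP-D3(BJ)/def2-SVP in the gas phase.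

Now hold the structures fixed and swap the method. Level after level on the same structures (the saddle point and the minima on both sides, from B3LYP-D3(BJ)/def2-SVP), the barrier in electronic energy above the separated molecules in the gas phase reads 24.6 kcal/mol at B3LYP-D3(BJ)/def2-SVP, 36.8 kcal/mol at B3LYP/6-31G(d), 25.7 kcal/mol at M06-2X/6-31G(d), 28.4 kcal/mol at M06-2X/def2-TZVP and 28.5 kcal/mol at ωB97M-V/def2-TZVP. Taken one at a time, with B3LYP-D3(BJ)/def2-SVP as the reference, B3LYP/6-31G(d)//B3LYP-D3(BJ)/def2-SVP gives a barrier, counted from the separated molecules, that is 12.2 kcal/mol higher, in electronic energy in the gas phase. Next, with B3LYP-D3(BJ)/def2-SVP as the reference, M06-2X/6-31G(d)//B3LYP-D3(BJ)/def2-SVP gives a barrier, counted from the separated molecules, that is 1.1 kcal/mol higher, in electronic energy in the gas phase. Then, with B3LYP-D3(BJ)/def2-SVP as the reference, M06-2X/def2-TZVP//B3LYP-D3(BJ)/def2-SVP gives a barrier, counted from the separated molecules, that is 3.8 kcal/mol higher, in electronic energy in the gas phase.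

Solvent comes last. Going from the gas phase to a conductor-like polarizable continuum model of acetonitrile at B3LYP-D3(BJ)/def2-SVP, in electronic energy, raises the barrier, counted from the separated molecules, by 1.3 kcal/mol. Next, going from the gas phase to the SMD (solvation model based on density) continuum model of acetonitrile at B3LYP-D3(BJ)/def2-SVP, in electronic energy, moves the barrier, counted from the separated molecules, by 0.7 kcal/mol: the two values count as about the same. Then, going from the gas phase to a conductor-like polarizable continuum model of toluene at B3LYP-D3(BJ)/def2-SVP, in electronic energy, moves the barrier, counted from the separated molecules, by 0.7 kcal/mol: the two values count as about the same. Finally, going from the gas phase to the SMD (solvation model based on density) continuum model of toluene at B3LYP-D3(BJ)/def2-SVP, in electronic energy, moves the barrier, counted from the separated molecules, by 0.6 kcal/mol: the two values count as about the same.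

Past the saddle point lies the bridged product. The step has a reaction energy of 7.9 kcal/mol between the minima at the two ends of the path, in electronic energy at B3LYP-D3(BJ)/def2-SVP in the gas phase. The step also has a reaction energy of 0.6 kcal/mol between the minima at the two ends of the path, in electronic energy at ωB97M-V/def2-TZVP//B3LYP-D3(BJ)/def2-SVP in the gas phase.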